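`C[CH:3](C#N)[CH:6](O)[C-:8]=[NH2+:2]`

Let us draw the ring in which the bonds change: three atoms, C3, C6 and C8, and that triangle is the shape of the transition state. The starting structure is `C[CH:3](C#N)[CH:6](O)[C-:8]=[NH2+:2]`. In it C3 carries a methyl group and a cyano group and is bonded to C6; C6 carries the hydroxyl group and is bonded to C8; C8 holds a formal negative charge and is doubly bonded to N2, which holds the positive one. The product is `C[CH:3](C#N)/[C:8]([NH2:2])=[CH:6]/O`. Reading across, C3-C8 forms and C3-C6 breaks, so the carbon with the cyano group moves from C6 to its neighbour C8. As drawn, C8-N2 drops to a single bond and C8-C6 rises to a double bond.

How high is the barrier for this shift, and what does such a height mean in time?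

A word on conventions: energies are given in free energy (low modes after Grimme, 1 M) at ωB97M-V/def2-TZVP//B3LYP-D3(BJ)/def2-SVP in the gas phase, unless something else is named, and a barrier is counted from the minimum at the reactant end of the path. For the shift the calculation finds a barrier in free energy (low modes after Grimme, 1 M) above the minimum at the reactant end of the path at ωB97M-V/def2-TZVP//B3LYP-D3(BJ)/def2-SVP in the gas phase that comes to 38.2 kcal/mol.

Now we translate. A rate constant here is what transition state theory gives for a free-energy barrier at one temperature, for the gas phase. A half-life is the time after which half of the starting molecules are left at that rate constant. The theory returns an Eyring rate constant of 3.9 x 10^-9 s-1 at 393 K (120 °C), from the free energy (low modes after Grimme, 1 M) barrier carried to that temperature. That rate constant yields a half-life of 5.7 y at 393 K (120 °C), from the free energy (low modes after Grimme, 1 M) barrier carried to that temperature. Such a time is counted in years. We hold these figures with caution.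

None of these times is sharper than the barrier behind it, and a barrier at this level may be off by 3 to 5 kcal/mol, which at room temperature is a factor of about 160 to 4,600 in rate.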